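A methyl group, an amino group and a hydroxyl group sit on the reacting carbons of this step: `C[c:5]1[nH][c:2](N)[cH:9][c:1]1O>>C[C:5]12N[C@@:2]1(N)[CH:9]=[C:1]2O`. A carbon-carbon bond forms, an aromatic carbon-carbon bond becomes a double bond, two aromatic carbon-carbon bonds become single bonds and two aromatic carbon-nitrogen bonds become single bonds: this pattern the step shares with the other members of its class, steps that start from one molecule, all from two public data sets, all recomputed at one level. Of a structure only the changing bonds, and which of them have an atom in common, decide on membership; 9 non-hydrogen atoms is the largest member's size.

What is the reactant? It is a five-membered ring of four carbons and one nitrogen, and the nitrogen bears a hydrogen. Going round from the nitrogen, C5 carries the methyl group, C1 the hydroxyl group, C9 a hydrogen and C2 the amino group.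

Which bonds change? C2-C5 forms across the ring, between the two carbons bonded to the nitrogen. C1-C5 drops to a single bond, C2-C9 drops to a single bond, and C1-C9 rises to a double bond. The two carbon-nitrogen bonds of the ring, drawn aromatic in the reactant, are single in the product.

What is new in the product? The new bond C2-C5 is shared by two rings: a three-membered ring of C2, C5 and the nitrogen, and a four-membered ring of C1, C9, C2 and C5. C5 now bears the methyl group, the nitrogen, C1 and C2. C2 bears the amino group, the nitrogen, C5 and C9. C1 and C9, joined by the double bond, bear the hydroxyl group and a hydrogen.

One level throughout, B3LYP-D3(BJ)/def2-SVP, gas phase, geometries and harmonic frequencies included; in this class one molecule passes through the saddle point; each barrier is taken from the minimum at the reactant end of the path. At absolute zero the vibrations still hold energy, the zero-point energy; its change up to the saddle point corrects the electronic barrier. For this step the calculation gives 83.8 kcal/mol in electronic energy and 82.2 kcal/mol with zero-point energy: its correction is -1.6 kcal/mol. Counted over 58 of the class's steps, the correction has a median of -2.4 kcal/mol; the middle four fifths reach from -2.9 kcal/mol to -1.6 kcal/mol; the step told here lies at the upper end of that range. To estimate a further step of this class, take 2.4 kcal/mol off its electronic barrier and expect to be within 0.8 kcal/mol, as for at least four in five counted steps. Tried on this step: 83.8 kcal/mol with 2.4 kcal/mol taken off comes to 81.4 kcal/mol; the calculation gives 82.2 kcal/mol: 0.8 kcal/mol off, inside the margin.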